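`C/[N:2]=[N+:8](\C)[N-:1]c1ccc(Br)cc1.Cl[C:3]#[CH:5]>>C[N:2]1[N:8](C)[N:1](c2ccc(Br)cc2)[CH:5]=[C:3]1Cl`

`C/[N:2]=[N+:8](\C)[N-:1]c1ccc(Br)cc1.Br[C:3]#[CH:5]>>C[N:2]1[N:8](C)[N:1](c2ccc(Br)cc2)[CH:5]=[C:3]1Br`

The pair shown is made of two reactions of a single class: each time, from left to right as drawn, a 1,3-dipolar cycloaddition of an azimine to an alkyne.

Same in the chloro member and the bromo member: the azimine on the left-hand side, a chain of three nitrogens. N2 carries a methyl group and is double-bonded to N8; N8 carries a methyl group and the formal plus charge; N1 carries the formal minus charge and a para-bromophenyl ring. Its partner on the left-hand side is a terminal alkyne, with C3 triple-bonded to C5 and a hydrogen on C5. The right-hand side of each reaction is one neutral molecule, a five-membered ring running N2, N8, N1, C5, C3 and back to N2. New on the right-hand side are two bonds, N2-C3 and N1-C5, one at each end of the nitrogen chain. N2-N8 drops to a single bond. C3-C5 drops to a double bond, now inside the ring. The formal charges are gone. No pair of atoms bonded on the left-hand side is apart on the right-hand side. The one group changed is the halogen on C3: chlorine in the chloro member, bromine in the bromo member. On the left-hand side it sits directly on C3, an alkyne carbon and one of the atoms whose bonds change. On the right-hand side it sits on that same atom, now a ring carbon bonded to N2 and C5.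

The same structures, those optimised at B3LYP-D3(BJ)/def2-SVP, are used at both levels; the four reaction energies are electronic energies, computed for the gas phase; which member has the lower, that is the more negative, reaction energy is said only for differences above 1.0 kcal/mol; one definition serves both members: right-hand side less left-hand side, taken between the separate, relaxed molecules of the two sides.

At B3LYP/def2-SVP, -64.5 kcal/mol is computed as the reaction energy of the chloro member, -52.2 kcal/mol as that of the bromo member: a difference of 12.3 kcal/mol, and the chloro member lies lower.

Taken at B3LYP-D3(BJ)/def2-SVP, the reaction energy is -71.6 kcal/mol in the chloro member's case and -60.4 kcal/mol in the bromo member's; the two differ by 11.2 kcal/mol, with the chloro member the lower.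

Subtracting the chloro member's reaction energy from the bromo member's gives the energy of a formal exchange: the bromo member's reaction forwards, the chloro member's backwards.

Between B3LYP/def2-SVP and B3LYP-D3(BJ)/def2-SVP the shifts in reaction energy are -7.1 kcal/mol for the chloro member, -8.2 kcal/mol for the bromo member; that takes the difference from +12.3 kcal/mol to +11.2 kcal/mol: a change of 1.1 kcal/mol.

The count for this class covers 590 pairs built from 390 reactions: the median shift of a reaction energy is 8.0 kcal/mol in size, the median change of a difference 0.5 kcal/mol; eight in ten differences change by 0.9 kcal/mol or less; 477 pairs can be ranked at B3LYP/def2-SVP, and at B3LYP-D3(BJ)/def2-SVP the ranking is unchanged in 439, reversed in none and lost, as too close, in 38; the pairs counted for the class include this pair.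

If a pair is a new one of this class, the difference at B3LYP/def2-SVP is kept as the estimate at B3LYP-D3(BJ)/def2-SVP, with 0.9 kcal/mol either way covering eight cases out of ten; the ranking is kept in 439 of 477 ranked pairs; single reaction energies are shifted at least twice as much, 8.0 kcal/mol against 0.5 kcal/mol in the median; agreement between the two settings is counted; the accuracy of either level is a separate matter.

This pair: a change of 1.1 kcal/mol in the difference, outside the 0.9 kcal/mol that covers eight pairs in ten; the chloro member stays the lower member, at B3LYP/def2-SVP and at B3LYP-D3(BJ)/def2-SVP.

How often such an estimate holds was counted on some computed cases of the class; for further cases it may hold less often.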